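`N/[CH:3]=[CH:5]\C[C:7](=O)[OH:1]`

An amino group sits on C3 and a methylene group on C5, the two ends of a carbon-carbon double bond, in the step drawn as `N/[CH:3]=[CH:5]\C[C:7](=O)[OH:1]>>N[CH:3]([OH:1])[CH:5]1C[C:7]1=O`. In this step, as in every member of its class, a carbon-carbon bond forms, a carbon-oxygen bond forms, a carbon-oxygen bond breaks and a carbon-carbon double bond becomes a single bond; the members are steps that start from one molecule, all from a public data set and recomputed here. Membership goes by the changing bonds and by which of them share an atom, not by what else the molecule bears; the largest member has 10 non-hydrogen atoms.

What is the reactant? It is one open chain: the amino group, the alkene carbons C3 and C5, each with one hydrogen, the methylene carbon, and then the carboxylic acid carbon C7, which carries a carbonyl oxygen and the hydroxyl oxygen O1.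

Which bonds change? C7-O1 breaks, and O1 keeps its hydrogen. C3-O1 forms, which places that hydroxyl group on the amino-bearing carbon. C7-C5 forms between the acid carbon and the alkene carbon that holds the methylene group. C3-C5 drops to a single bond.

Which atoms make up the reacting ring? C3, C5, C7 and O1 form a ring of four atoms at the saddle point.

What is new in the product? It is a cyclopropanone: a three-membered ring of C5, the methylene carbon and C7, with C7 as the ketone carbon. On C5 hangs C3, which now bears an amino group and a hydroxyl group on one carbon.

B3LYP-D3(BJ)/def2-SVP, gas phase, for energies, geometries and harmonic frequencies alike; in this class one molecule passes through the saddle point, and both barriers count from the minimum at the reactant end of the path. Vibrations keep half a quantum each even at absolute zero: the zero-point energy; its change on the way to the saddle point goes into the barrier. A correction of -2.5 kcal/mol leads from this step's barrier of 81.9 kcal/mol in electronic energy to 79.4 kcal/mol with zero-point energy. Four in five of 120 counted steps of the class show a correction from -3.4 kcal/mol to -1.7 kcal/mol, median -2.5 kcal/mol; this step's correction lies inside that range. A margin of 0.9 kcal/mol around the electronic barrier less 2.5 kcal/mol took in at least four in five of these steps: keep it for a further step. For this step the median correction gives 79.4 kcal/mol, the computed barrier 79.4 kcal/mol: a gap of 0.0 kcal/mol, inside the margin.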